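The bonds to make and break in `C[CH2:5][OH:9].Fc1c(F)c(F)c(C[CH:7]=[O:3])c(F)c1F>>C[CH:5]=[O:9].Fc1c(F)c(F)c(C[CH2:7][OH:3])c(F)c1F`: H5-C7 and H9-O3 form, H5-C5 and O9-H9 break. Reading the drawing: C5 carries a methyl group and the hydroxyl oxygen O9, and it gives up H5 to C7. O9 gives up H9 to O3. C7 is the carbonyl carbon, joined through a methylene group to a six-membered carbon ring with five fluorines on it. C5-O9 rises to a double bond and C7-O3 drops to a single bond. As drawn, from left to right, this step is an uncatalysed transfer of two hydrogens from an alcohol to a carbonyl group.

The saddle point and the minima on both sides come from optimisation at B3LYP-D3(BJ)/def2-SVP in the gas phase. The other two levels here, PBE0-D3(BJ)/def2-TZVP and ωB97X-D/6-311+G(d,p), are single points on those structures. Open questions for my later self: how high does the saddle point stand above the separated molecules? How much does that barrier differ once the level changes, and in which direction? What energy separates the two sides of the step? Bookkeeping before any number: unless something else is named, barriers are counted from the separated molecules and given in electronic energy, in the gas phase, at B3LYP-D3(BJ)/def2-SVP.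

Shifts go into these notes ahead of the barriers themselves. What does going from the optimisation level to PBE0-D3(BJ)/def2-TZVP do to the barrier? Set against B3LYP-D3(BJ)/def2-SVP, PBE0-D3(BJ)/def2-TZVP//B3LYP-D3(BJ)/def2-SVP raises the barrier, counted from the separated molecules, by 2.9 kcal/mol; both barriers are in electronic energy in the gas phase. And going to ωB97X-D/6-311+G(d,p) from that same optimisation level? Set against B3LYP-D3(BJ)/def2-SVP, ωB97X-D/6-311+G(d,p)//B3LYP-D3(BJ)/def2-SVP raises the barrier, counted from the separated molecules, by 8.8 kcal/mol; both barriers are in electronic energy in the gas phase.

Now the barriers, in the same order of levels. The calculation gives a barrier of 17.2 kcal/mol above the separated molecules, in electronic energy at B3LYP-D3(BJ)/def2-SVP in the gas phase. Next comes a barrier of 20.1 kcal/mol above the separated molecules, in electronic energy at PBE0-D3(BJ)/def2-TZVP//B3LYP-D3(BJ)/def2-SVP in the gas phase. Then comes a barrier of 26.0 kcal/mol above the separated molecules, in electronic energy at ωB97X-D/6-311+G(d,p)//B3LYP-D3(BJ)/def2-SVP in the gas phase.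

Last question: what about the two ends of the step, the alcohol and carbonyl partners on one side and their products on the other? The step as drawn comes with a -2.6 kcal/mol reaction energy between the separate, relaxed molecules of the two sides, in electronic energy at B3LYP-D3(BJ)/def2-SVP in the gas phase. Next stands a -1.8 kcal/mol reaction energy between the separate, relaxed molecules of the two sides, in electronic energy at PBE0-D3(BJ)/def2-TZVP//B3LYP-D3(BJ)/def2-SVP in the gas phase. Then stands a -2.1 kcal/mol reaction energy between the separate, relaxed molecules of the two sides, in electronic energy at ωB97X-D/6-311+G(d,p)//B3LYP-D3(BJ)/def2-SVP in the gas phase.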